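`CC(C)(C)[C@@H:8]1[O:6][O:2][O:4][C@H:1]1C`

A tert-butyl group sits on C8 and a methyl group on C1, and each of these two carbons carries one hydrogen. Both belong to the five-membered ring of `CC(C)(C)[C@@H:8]1[O:6][O:2][O:4][C@H:1]1C`, whose other members are the three oxygens O6, O2 and O4. The step as drawn is `CC(C)(C)[C@@H:8]1[O:6][O:2][O:4][C@H:1]1C>>C/[CH:1]=[O+:4]/[O-:2].CC(C)(C)[CH:8]=[O:6]`.

The step drawn here, read from left to right, is a cycloreversion of a primary ozonide to a carbonyl oxide and a carbonyl compound.

Which links does the ring hold? C1 and C8 are bonded directly to each other. A chain of oxygens also connects them: C1 carries O4, C8 carries O6, and O2 stands between O4 and O6.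

Which bonds are lost? C1-C8 breaks and O2-O6 breaks, and the ring opens into two molecules.

What does the fragment with the methyl group carry? This fragment is `C/[CH:1]=[O+:4]/[O-:2]`. C1-O4 rises to a double bond. O4 has a formal positive charge, and O2, now bonded to O4 alone, has a formal negative charge.

And the other fragment? It is the aldehyde `CC(C)(C)[CH:8]=[O:6]`. O6-C8 rises to a double bond, and O6 is now terminal.

Counted from the reactant at its lowest located minimum: electronic energies, gas phase, geometries from B3LYP-D3(BJ)/def2-SVP throughout.

This step's barrier reads 17.8 kcal/mol at B3LYP/def2-SVP and 17.6 kcal/mol at B3LYP-D3(BJ)/def2-SVP, a move by -0.2 kcal/mol. For that change the class's median is -0.3 kcal/mol over 31 steps computed alike; eight of ten lie between -0.8 kcal/mol and +0.1 kcal/mol; this step lies inside that span. The class's median move is small, -0.3 kcal/mol, so it is the allowance that counts; for a next step of this class computed alike, add the class's median to its barrier at B3LYP/def2-SVP and allow 0.5 kcal/mol either way for the barrier at B3LYP-D3(BJ)/def2-SVP: in the class itself that held for eight of ten or more of the steps. If nothing is added, this step's barrier at B3LYP/def2-SVP is 0.2 kcal/mol off the one at B3LYP-D3(BJ)/def2-SVP; the class's median added gives a sum of 17.5 kcal/mol, 0.1 kcal/mol away: within the allowance. This step is itself among the 31 steps counted.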